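`FC(F)(F)Oc1ccccc1[C:3]1=[CH:4][C:6](=[O:5])[C:1](=[O:10])[O:2]1`

Note to self, start from the groups as drawn: C3 carries an aryl ring with a trifluoromethoxy group on the ring carbon next to the point of attachment, C4 beside it carries one hydrogen, and C6 and C1 carry the carbonyl oxygens O5 and O10. The whole step, with labels, is `FC(F)(F)Oc1ccccc1[C:3]1=[CH:4][C:6](=[O:5])[C:1](=[O:10])[O:2]1>>FC(F)(F)Oc1ccccc1[C:3]([CH:4]=[C:6]=[O:5])=[O:2].[C-:1]#[O+:10]`. As drawn, from left to right, this step is a loss of carbon monoxide from a furan-2,3-dione to an alpha-oxoketene.

The reactant has a five-membered ring of four carbons and one oxygen, running O2, C3, C4, C6, C1 and back to O2. C1 is the ester carbon of that ring, with C6 as a ketone carbon right beside it, and the ring bond C4-C3 is drawn double. Two bonds break, O2-C1 and C1-C6, and C1 is the atom common to both. C1 is bonded to O2, C6 and O10 in the reactant and to O10 alone in the product. C1-O10 is drawn double in the reactant and triple in the carbon monoxide, which has a formal negative charge on C1 and a formal positive charge on O10. The other product is an open chain. O2 is bonded to C1 and C3 in the reactant and to C3 alone in the chain, and O2-C3 rises to a double bond, giving a ketone at C3 next to the aryl ring. C4-C3 drops to a single bond. C6-C4 rises to a double bond. C6 has two neighbours in the chain, C4 and O5, with a double bond to each.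

Each barrier stands above the reactant at its lowest located minimum; all barriers rest on electronic energies from B3LYP-D3(BJ)/def2-SVP; a solvent model enters by single points alone, on the geometries optimised in the gas phase. The barrier of this step is 28.8 kcal/mol in the gas phase, 30.6 kcal/mol in a conductor-like polarizable continuum model of toluene: the change of medium shifts the barrier by +1.8 kcal/mol. Taking the 368 counted steps of the class together, the same change of medium shifts the barrier by +1.7 kcal/mol in the median, and by +0.9 kcal/mol to +2.0 kcal/mol in eight of ten; this step belongs to those counted and lies within that span. For a further step that belongs to this class, the barrier in the gas phase plus 1.7 kcal/mol serves as the estimate of the one in the conductor-like model of toluene; the margin on that is 0.8 kcal/mol, the span's greatest distance from the median; the margin is as wide as the shift scatters in the class and says nothing of a model's accuracy. On the present step 28.8 kcal/mol plus 1.7 kcal/mol comes out at 30.5 kcal/mol, and the calculation in the conductor-like model of toluene has 30.6 kcal/mol, and that leaves 0.1 kcal/mol, inside the margin; with nothing added the gap would be 1.8 kcal/mol.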